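Question: how high is the barrier for the addition of `C=[N+]=[N-]` to `O=C1C=CC(=O)N1C1CC1`, and what does that number depend on?

Read the drawn structures. In `O=C1N(C2CC2)C(=O)[CH:6]=[CH:4]1` the alkene carbons C4 and C6 each carry one hydrogen and sit next to a carbonyl group of a five-membered imide ring, whose nitrogen bears a cyclopropyl group. In `[CH2:3]=[N+:8]=[N-:7]` the methylene carbon C3 is joined to N8, which is joined to the terminal N7. The new bonds are C3-C4 and N7-C6, and C4-C6 and C3-N8 each drop to a single bond. The product `O=C1[C@H]2CN=N[C@H]2C(=O)N1C1CC1` holds a new five-membered ring fused to the imide ring.

The forecaster reasoned that the dipole has a high-lying occupied orbital and that the two carbonyl groups pull the empty orbital of the alkene down. It reasoned that this pairing should keep the climb small, with some cost expected for bending the dipole and pyramidalising the alkene carbons. For the reaction energy the forecaster argued that two pi bonds would be traded for two sigma bonds, which should release much energy, and it thought that the lost delocalisation of the dipole and the fused ring system would take some of this back.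

On conventions, what follows is electronic energy at ωB97M-V/def2-TZVP on geometries from B3LYP-D3(BJ)/def2-SVP in the gas phase wherever nothing else is named, with each barrier counted from the separated molecules. The saddle point lies at a barrier of 8.0 kcal/mol in electronic energy above the separated molecules at ωB97M-V/def2-TZVP//B3LYP-D3(BJ)/def2-SVP in the gas phase. As to this height, the blind forecast of 10.0 kcal/mol for the barrier in electronic energy above the separated molecules at ωB97M-V/def2-TZVP//B3LYP-D3(BJ)/def2-SVP in the gas phase was 2.0 kcal/mol too high, which counts as a hit. The product side gives a -40.3 kcal/mol reaction energy in electronic energy between the separate, relaxed molecules of the two sides at ωB97M-V/def2-TZVP//B3LYP-D3(BJ)/def2-SVP in the gas phase. The blind forecast of -40.0 kcal/mol for the reaction energy in electronic energy between the separate, relaxed molecules of the two sides at ωB97M-V/def2-TZVP//B3LYP-D3(BJ)/def2-SVP in the gas phase was 0.3 kcal/mol too high, which counts as a hit.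

Now the kind of energy. Zero-point energy is the vibrational energy that a molecule keeps even in its lowest vibrational state. With it included, the calculation gives a barrier of 9.9 kcal/mol in electronic energy with zero-point energy above the separated molecules at ωB97M-V/def2-TZVP//B3LYP-D3(BJ)/def2-SVP in the gas phase. The enthalpy version is a barrier of 9.0 kcal/mol in enthalpy above the separated molecules at ωB97M-V/def2-TZVP//B3LYP-D3(BJ)/def2-SVP in the gas phase. The next kind is a barrier of 21.5 kcal/mol in free energy (harmonic, 1 atm) above the separated molecules at ωB97M-V/def2-TZVP//B3LYP-D3(BJ)/def2-SVP in the gas phase. Treating the low modes differently yields a barrier of 21.9 kcal/mol in free energy (low modes after Grimme, 1 atm) above the separated molecules at ωB97M-V/def2-TZVP//B3LYP-D3(BJ)/def2-SVP in the gas phase. With the other standard state and harmonic modes one finds a barrier of 19.6 kcal/mol in free energy (harmonic, 1 M) above the separated molecules at ωB97M-V/def2-TZVP//B3LYP-D3(BJ)/def2-SVP in the gas phase.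

Finally the starting point of the count. The two partners can form a complex, and from there the same saddle point stands at a barrier of 12.5 kcal/mol in electronic energy above the complex of the two partners at ωB97M-V/def2-TZVP//B3LYP-D3(BJ)/def2-SVP in the gas phase.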